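`COc1cccc([C:8]2=[C:5](Cl)[C:6](=O)[C:3](=[O:2])[N:1]2C)c1>>COc1cccc(/[C:8]([C:5](Cl)=[C:6]=O)=[N:1]\C)c1.[C-:3]#[O+:2]`

`C[N:1]1[C:3](=[O:2])[C:6](=O)[C:5](Cl)=[C:8]1c1c(F)c(F)c(F)c(F)c1F>>C/[N:1]=[C:8](\c1c(F)c(F)c(F)c(F)c1F)[C:5](Cl)=[C:6]=O.[C-:3]#[O+:2]`

Each of the two reactions drawn here, read from left to right, is a loss of carbon monoxide from a pyrrole-2,3-dione to an imidoylketene.

The 3-methoxyphenyl member and the pentafluorophenyl member differ in one group, the aryl ring on C8; every other atom of the two drawings is the same. Each reactant holds a five-membered ring of one nitrogen and four carbons. Going round it: N1 carries a methyl group and is bonded to C3, a carbonyl carbon with O2; C3 is bonded to C6, another carbonyl carbon; C6 is bonded to C5, which carries chlorine; C5 is double-bonded to C8, and C8 closes the ring back to N1. In the 3-methoxyphenyl member the aryl ring on C8 has one methoxy group, meta to the point of attachment. In the pentafluorophenyl member all five remaining positions of that ring carry fluorine.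

The same bonds change in both reactions. N1-C3 breaks and C3-C6 breaks, which opens the ring and frees C3 with its O2 as carbon monoxide. N1-C8 rises to a double bond, C5-C8 drops to a single bond, C6-C5 rises to a double bond, and C3-O2 rises to a triple bond. No new bond joins atoms that were apart. The aryl group sits on C8, which is an end of neither breaking bond; C8 is bonded directly to N1, an end of N1-C3. The organic product keeps the aryl group on C8, now an imine carbon bonded to N1 and its methyl group. C5, still bearing chlorine, and C6, keeping its oxygen, form the ketene unit.

For either member a barrier is the height above the reactant at its lowest located minimum; each structure is optimised at B3LYP-D3(BJ)/def2-SVP, and the harmonic frequencies are computed on it at the same level; no lower barrier is named where the two lie within 1.0 kcal/mol; the level B3LYP-D3(BJ)/def2-SVP and the gas phase apply to every barrier here; a zero-point-corrected energy holds the electronic energy and the zero-point energy of the harmonic vibrations.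

The 3-methoxyphenyl member comes to a barrier of 51.1 kcal/mol in electronic energy, the pentafluorophenyl member to one of 48.2 kcal/mol, a gap of 2.9 kcal/mol with the pentafluorophenyl member as the lower.

The barriers in the zero-point-corrected energy are 47.5 kcal/mol for the 3-methoxyphenyl member and 44.7 kcal/mol for the pentafluorophenyl member: the two lie 2.8 kcal/mol apart, and the pentafluorophenyl member has the lower barrier.

The barriers move by -3.6 kcal/mol for the 3-methoxyphenyl member and by -3.5 kcal/mol for the pentafluorophenyl member between electronic energy and the zero-point-corrected energy; taken as the pentafluorophenyl member's barrier less the 3-methoxyphenyl member's, the gap is -2.9 kcal/mol in electronic energy and -2.8 kcal/mol in the zero-point-corrected energy, a move of 0.1 kcal/mol.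

Among 202 counted pairs that 139 reactions of the class form, a gap moves by 0.1 kcal/mol in the median where a barrier moves by 3.4 kcal/mol (sizes alone), and by 0.2 kcal/mol or less in eight pairs of ten; among the 139 pairs with a called gap in electronic energy the order is the same in the zero-point-corrected energy for 138, the other way round for none and too close to call for 1; this pair is among those counted.

Should a further pair of this class come up, the gap in the zero-point-corrected energy is estimated as the gap in electronic energy, plus or minus 0.2 kcal/mol in eight cases of ten; against a gap's 0.1 kcal/mol, a barrier's own median move is 3.4 kcal/mol: twice as much or more; these numbers are on the change of the kind of energy alone, not on how true the harmonic treatment is.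

The gap of this pair moves by 0.1 kcal/mol, which lies within the 0.2 kcal/mol that covers eight cases of ten; the pair's order holds: the pentafluorophenyl member has the lower barrier in electronic energy and in the zero-point-corrected energy.

How often such an estimate holds was counted on some computed cases of the class; for further cases it may hold less often.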